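Look first at what the forecaster could see: the two structures, the bonds that change, the level, the medium and the question asked. It could see no number from the calculation, and at this stage neither can you. Here is the reaction as drawn: `COC(=O)c1ccc([C:3]#[C:8][CH2:2][O:9][S@@:5](C)=O)cc1>>COC(=O)c1ccc([C:3](=[C:8]=[CH2:2])[S@:5](C)(=O)=[O:9])cc1`. As drawn, from left to right, this step is a [2,3] rearrangement of a propargyl sulfinate to an allenyl sulfone.

Read the drawing with me. What sits where on the left? S5 carries a methyl group and an oxygen drawn double, and its single bond to O9 links it to the methylene carbon C2. C2 is joined to C8, and C8 is triple-bonded to C3, which bears the aryl ring with its para methyl ester. What changes on the right? C3-S5 forms and C2-O9 breaks. C3 and C8 are now drawn with a double bond, C8-C2 rises to a double bond, and O9-S5 is drawn double too. Follow the atoms S5, O9, C2, C8 and C3, and you have the ring of five atoms that reacts.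

Now the forecast. The forecaster reasoned that the sulfur lone pair would attack C3 while C2-O9 would let go, all in one ring-shaped transition state. It thought that the aryl ring with its para ester would make C3 welcome the incoming sulfur, which is probably mistaken, since such a ring tends to make the far alkyne carbon, C8, the electrophilic one. It assumed that the small methyl on sulfur would leave the cyclic arrangement free. The forecaster judged the step strongly downhill because a weak sulfinate ester would give way to a stable sulfone and an aryl-conjugated allene. The forecaster inferred a figure for the barrier from these points. And the transition state? It reasoned that so downhill a step should reach its transition state before the midpoint. It expected C2-O9 to be stretched only a modest way past its reactant length. It expected C3-S5 to be still long and the triple bond only partly bent. The forecaster concluded that this asymmetry would mark an early transition state.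

Now turn to the calculation, and begin at the saddle point. The optimised structure has a single imaginary frequency of 162i cm-1. Of the stretching of the two forming and breaking bonds in the imaginary mode, C2-O9 makes up 74%.

Take the bond that forms. The path closes with C3-S5 measuring 1.83 Å at the product end of the path, and the saddle point comes with C3-S5 measuring 1.95 Å at the transition state. The forecast of 2.50 Å for C3-S5 was 0.55 Å too long.

Turn to the bond that breaks. Here the path opens with C2-O9 measuring 1.43 Å at the reactant end of the path and reaches C2-O9 measuring 1.61 Å at the transition state. The forecast of 2.05 Å for C2-O9 was 0.44 Å too long.

How far has each bond come? For this question, the bond orders are of Wiberg's kind, in the IAO basis and the charges are IAO charges, at B3LYP-D3(BJ)/def2-SVP. The saddle point shows a bond order of 0.61 for C3-S5 at the transition state and a bond order of 0.69 for C2-O9. Around the ring you find a bond order of 1.23 for C8-C2, a bond order of 0.87 for O9-S5 and a bond order of 1.95 for C3-C8. And the charge on sulfur? S5 carries 1.23 e on S5 at the reactant end of the path and then 1.67 e on S5 at the transition state. Next, progress along the path. C3-S5 has covered 85% of the way to its product bond order, and C2-O9 has covered 26% of the way to its product bond order. At the transition state, C3-S5 is further along than C2-O9. The two forming and breaking bonds have made 56% of their change in bond order on average at the transition state, and the calculation adds a synchronicity of 0.48 at the transition state. The blind forecast that the transition state would be early does not hold: this is a central transition state.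

That leaves the energies. What follows is free energy (harmonic, 1 atm) at ωB97M-V/def2-TZVP on geometries from B3LYP-D3(BJ)/def2-SVP in the gas phase wherever nothing else is named, with each barrier counted from the minimum at the reactant end of the path. For the step as a whole, you get a reaction energy in free energy (harmonic, 1 atm) between the minima at the two ends of the path at ωB97M-V/def2-TZVP//B3LYP-D3(BJ)/def2-SVP in the gas phase that comes to -9.0 kcal/mol. And how high is the pass on the way there? The calculation gives a barrier of 30.0 kcal/mol in free energy (harmonic, 1 atm) above the minimum at the reactant end of the path at ωB97M-V/def2-TZVP//B3LYP-D3(BJ)/def2-SVP in the gas phase. The blind forecast of 27.0 kcal/mol for the barrier in free energy (harmonic, 1 atm) above the minimum at the reactant end of the path at ωB97M-V/def2-TZVP//B3LYP-D3(BJ)/def2-SVP in the gas phase was 3.0 kcal/mol too low.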